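The problem is the single step `CN1C[CH:6]([CH:1]=O)[O:7][C:3]1=O>>CN(C[CH:6]=[O:7])[C:3](=O)[CH:1]=O`, in which one molecule gives one molecule. How high is the barrier, and which of C3-O7 and C3-C1 is further along at the transition state? For the convention of the answer: the level is B3LYP-D3/TZVP in the gas phase and the energies are given in electronic energy, unless something else is named; a barrier is counted from the reactant as the data set optimised it on its own. The energies are the RGD1 data set's own, at B3LYP-D3/TZVP; the set assigned the saddle point to this reaction with a trained classifier and reports no path followed from it at a DFT level; bond orders and charges are ours, at B3LYP-D3(BJ)/def2-SVP on the data set's geometries.

Which bonds change? In the reactant `CN1C[CH:6]([CH:1]=O)[O:7][C:3]1=O` the formyl carbon C1 is bonded to the ring carbon C6. C6 also carries the ring oxygen O7, and O7 is bonded to the carbonyl carbon C3 of the five-membered ring. In the product `CN(C[CH:6]=[O:7])[C:3](=O)[CH:1]=O` the ring is open. C3-C1 forms, C6-C1 breaks and C3-O7 breaks. C6-O7 rises to a double bond, so that C6 becomes the carbon of a new aldehyde group.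

What kind of transition state is this? The four reacting atoms C1, C6, O7 and C3 form a ring of four atoms at the saddle point, and the formyl group changes its place from C6 to C3 across that ring.

What would one expect from the structures alone? The forecaster reasoned that a formyl shift through four centres is poorly aligned, so that the barrier should be high. It reasoned that the carbon-carbon bond to be given up is strong and that the formyl group would stabilise the shifting carbon only slightly. The forecaster thought that C3 could accept the incoming electron pair and that the nitrogen lone pair could help to expel O7. The forecaster judged that the product is not much lower in energy than the reactant, so the two partial bonds to C1 should be of similar length, with the breaking one expected to be somewhat longer than the forming one.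

How high is the barrier? The calculation gives an 87.5 kcal/mol barrier in electronic energy at B3LYP-D3/TZVP in the gas phase (above the reactant as the data set optimised it on its own). On the barrier: the blind forecast of 58.0 kcal/mol for the barrier in electronic energy at B3LYP-D3/TZVP in the gas phase (above the reactant as the data set optimised it on its own) was 29.5 kcal/mol too low. For the balance of the two sides the calculation gives a reaction energy of 14.3 kcal/mol in electronic energy at B3LYP-D3/TZVP in the gas phase (between the molecules of the two sides, each as the data set optimised it on its own). At this level the product thus lies above the reactant, higher than the forecaster had judged. The way back has a 73.2 kcal/mol reverse barrier in electronic energy at B3LYP-D3/TZVP in the gas phase (above the product as the data set optimised it on its own).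

Where do the atoms stand at the saddle point? The calculated geometry shows C3-C1 at 2.24 Å and C6-C1 at 1.85 Å and C3-O7 at 2.29 Å at the transition state. On the forming bond: the forecast of 2.05 Å for C3-C1 was 0.19 Å too short. On the breaking carbon-carbon bond: the forecast of 2.12 Å for C6-C1 was 0.27 Å too long.

How far has each bond changed there? For what follows, the charges are IAO charges and the bond orders are of Wiberg's kind, in the IAO basis, at B3LYP-D3(BJ)/def2-SVP on the data set's geometries. On the ring opening and the new bond at C3: C3-O7 has made 81% of its change in bond order at the transition state, and C3-C1 has made 20% of its change in bond order. For the bond that the formyl group gives up, C6-C1 has made 41% of its change in bond order. The bond that becomes the new carbonyl group has a bond order of 1.36 for C6-O7. The calculation also gives a synchronicity of 0.65 at the transition state.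

Answer: a barrier of 87.5 kcal/mol in electronic energy at B3LYP-D3/TZVP in the gas phase (above the reactant as the data set optimised it on its own); C3-O7 further along than C3-C1 at the transition state.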